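The step as drawn runs `COc1cccc([C:6](=O)[O:2]/[CH:7]=[CH:8]\[CH:4]=[N:9]\C)c1>>COc1cccc([C:6](=O)[N:9](C)/[CH:4]=[CH:8]\[CH:7]=[O:2])c1`. On the left, the carbonyl carbon C6 bears a benzene ring with a methoxy group and is bonded to O2. O2 sits on C7, and C7 is joined by a double bond to C8. C8 is bonded to C4, and C4 is joined by a double bond to N9, which carries a methyl group. On the right, C6 sits on N9, which keeps its methyl group, and O2 is doubly bonded to C7.

Which bonds change can be read from this drawing. N9-C6 forms and O2-C6 breaks. In the same step C4-C8 rises to a double bond and C7-O2 rises to a double bond, while N9-C4 drops to a single bond and C8-C7 drops to a single bond.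

The step drawn here, read from left to right, is a 1,5-shift of an acyl group from oxygen to nitrogen.

The drawing leaves the energies open. How high is the saddle point on this path, and what becomes of that number when the kind of energy or the starting point of the count changes? Unless something else is named, an energy here is an electronic energy at ωB97M-V/def2-TZVP on geometries from B3LYP-D3(BJ)/def2-SVP in the gas phase, and a barrier is counted from the reactant at its lowest located minimum. The calculation finds a 13.4 kcal/mol barrier in electronic energy above the reactant at its lowest located minimum at ωB97M-V/def2-TZVP//B3LYP-D3(BJ)/def2-SVP in the gas phase.

What does zero-point energy do to this figure? With that term included, the saddle point stands at a 13.0 kcal/mol barrier in electronic energy with zero-point energy above the reactant at its lowest located minimum at ωB97M-V/def2-TZVP//B3LYP-D3(BJ)/def2-SVP in the gas phase. Going from electronic energy to electronic energy with zero-point energy at B3LYP-D3(BJ)/def2-SVP in the gas phase moves the barrier, counted from the reactant at its lowest located minimum, by 0.5 kcal/mol, which counts as about the same.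

What about enthalpy? The enthalpy of activation is the enthalpy of the saddle point minus that of the starting structure, with the thermal terms of both included. For this step the figure is a 12.3 kcal/mol barrier in enthalpy above the reactant at its lowest located minimum at ωB97M-V/def2-TZVP//B3LYP-D3(BJ)/def2-SVP in the gas phase. Going from electronic energy to enthalpy at B3LYP-D3(BJ)/def2-SVP in the gas phase lowers the barrier, counted from the reactant at its lowest located minimum, by 1.1 kcal/mol.

And in free energy? The harmonic treatment places the step at a 14.2 kcal/mol barrier in free energy (harmonic, 1 atm) above the reactant at its lowest located minimum at ωB97M-V/def2-TZVP//B3LYP-D3(BJ)/def2-SVP in the gas phase. Going from electronic energy to free energy (harmonic, 1 atm) at B3LYP-D3(BJ)/def2-SVP in the gas phase moves the barrier, counted from the reactant at its lowest located minimum, by 0.8 kcal/mol, which counts as about the same.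

What does the treatment of the low modes do? After Grimme, the step has a 13.9 kcal/mol barrier in free energy (low modes after Grimme, 1 atm) above the reactant at its lowest located minimum at ωB97M-V/def2-TZVP//B3LYP-D3(BJ)/def2-SVP in the gas phase. Going from electronic energy to free energy (low modes after Grimme, 1 atm) at B3LYP-D3(BJ)/def2-SVP in the gas phase moves the barrier, counted from the reactant at its lowest located minimum, by 0.5 kcal/mol, which counts as about the same.

The standard state is the next thing to change. The harmonic route now gives a 14.2 kcal/mol barrier in free energy (harmonic, 1 M) above the reactant at its lowest located minimum at ωB97M-V/def2-TZVP//B3LYP-D3(BJ)/def2-SVP in the gas phase. Going from electronic energy to free energy (harmonic, 1 M) at B3LYP-D3(BJ)/def2-SVP in the gas phase moves the barrier, counted from the reactant at its lowest located minimum, by 0.8 kcal/mol, which counts as about the same. The route after Grimme gives a 13.9 kcal/mol barrier in free energy (low modes after Grimme, 1 M) above the reactant at its lowest located minimum at ωB97M-V/def2-TZVP//B3LYP-D3(BJ)/def2-SVP in the gas phase. Going from electronic energy to free energy (low modes after Grimme, 1 M) at B3LYP-D3(BJ)/def2-SVP in the gas phase moves the barrier, counted from the reactant at its lowest located minimum, by 0.5 kcal/mol, which counts as about the same.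

From where is all this counted? Each barrier up to here starts from the zero named at the outset. Back in electronic energy, the minimum at the reactant end of the path is a starting point of its own, and from it the step has a 9.6 kcal/mol barrier in electronic energy above the minimum at the reactant end of the path at ωB97M-V/def2-TZVP//B3LYP-D3(BJ)/def2-SVP in the gas phase.

Where does the step lead?

The path has a reaction energy of -4.2 kcal/mol in electronic energy between the minima at the two ends of the path at ωB97M-V/def2-TZVP//B3LYP-D3(BJ)/def2-SVP in the gas phase.

The path shows a reaction energy of -5.6 kcal/mol in electronic energy between the minima at the two ends of the path at B3LYP-D3(BJ)/def2-SVP in the gas phase.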